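Which groups sit at the reacting atoms can be read off the reaction as drawn: `C1C[N+:2]([O-:7])=[CH:4]C1.FC(F)[C:9]#[CH:8]>>FC(F)[C:9]1=[CH:8][C@@H:4]2CCC[N:2]2[O:7]1`. As drawn, from left to right, this step is a 1,3-dipolar cycloaddition of a nitrone to an alkyne. The nitrone, `[O-:7][N+:2]1=[CH:4]CCC1`, is a five-membered ring in which N2 bears the formal positive charge, O7 bears the formal negative charge, and C4 is doubly bonded to N2. C4 carries one hydrogen and a ring methylene group, and N2 is also bonded to a ring methylene group. The alkyne, `[CH:8]#[C:9]C(F)F`, is terminal: C8 bears one hydrogen, and C9 bears the difluoromethyl group. C4-C8 forms between the ring carbon and the terminal alkyne carbon, and O7-C9 forms between the oxygen and the carbon that holds the difluoromethyl group. C4-N2 drops to a single bond. C8-C9, a triple bond in the alkyne, is drawn as a double bond in the product, `FC(F)[C:9]1=[CH:8][C@@H:4]2CCC[N:2]2[O:7]1`. The product carries no formal charge, and C4 is drawn there as a stereocentre of one configuration. The new ring holds the five atoms O7, N2, C4, C8 and C9, and it shares C4-N2 with the original five-membered ring. Every barrier here is an electronic energy at B3LYP-D3(BJ)/def2-SVP; barriers are heights above the separated molecules; the structures are the gas-phase ones throughout, and a solvent model is laid on them in single-point calculations. This step's barrier is 3.6 kcal/mol in the gas phase and 7.1 kcal/mol in a conductor-like polarizable continuum model of acetonitrile: a change of +3.5 kcal/mol. Among the steps counted for the class, 473 in all, a median shift of +3.8 kcal/mol is found, and a span of +2.3 kcal/mol to +5.1 kcal/mol for eight of ten; this step belongs to those counted and lies within that span. With a further step of the class in view, its barrier in the gas phase plus 3.8 kcal/mol stands for the one in the conductor-like model of acetonitrile, plus or minus 1.5 kcal/mol, the farthest that the span runs from its median; the margin is as wide as the shift scatters in the class and says nothing of a model's accuracy. For the step at hand, 3.6 kcal/mol plus 3.8 kcal/mol gives 7.4 kcal/mol, beside 7.1 kcal/mol computed in the conductor-like model of acetonitrile; the gap, 0.3 kcal/mol, lies inside the margin; with nothing added the gap would be 3.5 kcal/mol.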